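The drawing `c1csc([C:1]#[N+:8][O-:5])c1.C[C:3]#[C:9]C=O>>C[c:3]1[o:5][n:8][c:1](-c2cccs2)[c:9]1C=O` shows the groups on the reacting atoms. C1 carries a thiophene ring, bound through the ring carbon next to sulfur, and is triple-bonded to N8, which bears the formal positive charge and holds O5, the atom with the formal negative charge. In the other partner, C3 and C9 are the two ends of a carbon-carbon triple bond: C3 carries a methyl group and C9 a formyl group. Two bonds form, C1-C9 and O5-C3. The product holds a five-membered ring of C1, N8, O5, C3 and C9, with the thiophene ring on C1, the formyl group on C9 and the methyl group on C3. As drawn, from left to right, this step is a 1,3-dipolar cycloaddition of a nitrile oxide to an alkyne.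

The saddle point and the minima on both sides were optimised at B3LYP-D3(BJ)/def2-SVP, and each further level named here is a single point on those structures. How high is the barrier at that level, what reaction energy comes with it, and how far do the two numbers differ from level to level? The setting, unless another is named: electronic energy, B3LYP-D3(BJ)/def2-SVP, the gas phase, with a barrier measured from the complex of the two partners. The calculation gives a barrier of 16.6 kcal/mol at B3LYP-D3(BJ)/def2-SVP in the gas phase, in electronic energy, above the complex of the two partners. The step as a whole comes with a -75.2 kcal/mol reaction energy at B3LYP-D3(BJ)/def2-SVP in the gas phase, in electronic energy, between the minima at the two ends of the path.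

What do the two numbers become at B3LYP/def2-SVP? This single point yields a barrier of 20.5 kcal/mol at B3LYP/def2-SVP//B3LYP-D3(BJ)/def2-SVP in the gas phase, in electronic energy, above the complex of the two partners. It pairs with a -70.8 kcal/mol reaction energy at B3LYP/def2-SVP//B3LYP-D3(BJ)/def2-SVP in the gas phase, in electronic energy, between the minima at the two ends of the path. Going from B3LYP-D3(BJ)/def2-SVP to B3LYP/def2-SVP//B3LYP-D3(BJ)/def2-SVP, in electronic energy in the gas phase, raises the barrier, counted from the complex of the two partners, by 3.9 kcal/mol.

The next functional comes with its own basis set, at PBE0-D3(BJ)/def2-TZVP. Here the step has a barrier of 16.0 kcal/mol at PBE0-D3(BJ)/def2-TZVP//B3LYP-D3(BJ)/def2-SVP in the gas phase, in electronic energy, above the complex of the two partners. Its two ends are separated by a -81.0 kcal/mol reaction energy at PBE0-D3(BJ)/def2-TZVP//B3LYP-D3(BJ)/def2-SVP in the gas phase, in electronic energy, between the minima at the two ends of the path. Going from B3LYP-D3(BJ)/def2-SVP to PBE0-D3(BJ)/def2-TZVP//B3LYP-D3(BJ)/def2-SVP, in electronic energy in the gas phase, moves the barrier, counted from the complex of the two partners, by 0.6 kcal/mol: the two values count as about the same.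

Three levels remain, taken one basis set after another: ωB97X-D/def2-SVP, ωB97X-D/def2-TZVP and ωB97X-D/6-311+G(d,p). The first of these yields a barrier of 19.4 kcal/mol at ωB97X-D/def2-SVP//B3LYP-D3(BJ)/def2-SVP in the gas phase, in electronic energy, above the complex of the two partners. It pairs with a -82.4 kcal/mol reaction energy at ωB97X-D/def2-SVP//B3LYP-D3(BJ)/def2-SVP in the gas phase, in electronic energy, between the minima at the two ends of the path. Going from B3LYP-D3(BJ)/def2-SVP to ωB97X-D/def2-SVP//B3LYP-D3(BJ)/def2-SVP, in electronic energy in the gas phase, raises the barrier, counted from the complex of the two partners, by 2.8 kcal/mol. The second yields a barrier of 19.7 kcal/mol at ωB97X-D/def2-TZVP//B3LYP-D3(BJ)/def2-SVP in the gas phase, in electronic energy, above the complex of the two partners. It pairs with a -78.5 kcal/mol reaction energy at ωB97X-D/def2-TZVP//B3LYP-D3(BJ)/def2-SVP in the gas phase, in electronic energy, between the minima at the two ends of the path. Going from B3LYP-D3(BJ)/def2-SVP to ωB97X-D/def2-TZVP//B3LYP-D3(BJ)/def2-SVP, in electronic energy in the gas phase, raises the barrier, counted from the complex of the two partners, by 3.1 kcal/mol. The third yields a barrier of 18.9 kcal/mol at ωB97X-D/6-311+G(d,p)//B3LYP-D3(BJ)/def2-SVP in the gas phase, in electronic energy, above the complex of the two partners. It pairs with a -78.2 kcal/mol reaction energy at ωB97X-D/6-311+G(d,p)//B3LYP-D3(BJ)/def2-SVP in the gas phase, in electronic energy, between the minima at the two ends of the path. Going from B3LYP-D3(BJ)/def2-SVP to ωB97X-D/6-311+G(d,p)//B3LYP-D3(BJ)/def2-SVP, in electronic energy in the gas phase, raises the barrier, counted from the complex of the two partners, by 2.3 kcal/mol.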